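The question is what barrier this step has in two kinds of calculation on one set of geometries, where it stands among its like, and what to allow for on a next step of its kind. As drawn, the step is `C[CH:1]=[O:6].C[O:5][CH3:8]>>C[O:5][CH:1](C)[O:6][CH3:8]`: a methyl group and a hydrogen sit on the carbonyl carbon C1, and a methyl group sits on O5 next to the methyl carbon C8. Sorted by what happens to the bonds, this step stands with steps that start from two molecules, from a public data set, recomputed alike, in which likewise two carbon-oxygen bonds form, a carbon-oxygen bond breaks and a carbon-oxygen double bond becomes a single bond. Membership goes by the changing bonds and by which of them share an atom, not by what else the molecules bear; the largest member has 10 non-hydrogen atoms. One molecule is acetaldehyde, in which C1 carries a double bond to O6, and O6 bears nothing else. The other is dimethyl ether, in which O5 links two methyl groups; the one that reacts has C8 as its carbon, with three hydrogens on it. O5-C1 forms, joining the ether oxygen to the carbonyl carbon, and C1-O6 drops to a single bond. C8-O5 breaks and C8-O6 forms, which carries the methyl group from O5 over to O6. At the saddle point, C1, O5, C8 and O6 make up a ring of four atoms. The product, `C[O:5][CH:1](C)[O:6][CH3:8]`, has two new carbon-oxygen bonds: C1 now bears two methoxy groups, one through O5 and one through O6, beside its methyl group and its hydrogen. Geometries from B3LYP-D3(BJ)/def2-SVP; on them electronic energies in the gas phase, barriers from the separated molecules. The barrier of this step: 62.7 kcal/mol at B3LYP-D3(BJ)/def2-SVP; 65.2 kcal/mol at ωB97M-V/def2-TZVP; the move, +2.5 kcal/mol. Over 102 steps of the class, computed alike, that change has a median of +2.9 kcal/mol; its middle eight tenths run from +1.4 kcal/mol to +4.6 kcal/mol: this step lies inside that span. The rule to carry over to a next step of this class computed alike: barrier at B3LYP-D3(BJ)/def2-SVP plus the class's median gives the barrier at ωB97M-V/def2-TZVP, within 1.7 kcal/mol for eight of ten or more of the steps counted. On this step itself the barrier at B3LYP-D3(BJ)/def2-SVP lies 2.5 kcal/mol from the one at ωB97M-V/def2-TZVP; the median added brings it to 65.6 kcal/mol, 0.4 kcal/mol away: within the allowance. This step belongs to the 102 steps counted.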